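The one bond to break in `COc1cccc([C:3]2=[CH:1][C:2](=O)[C@@H:8]2C)c1>>COc1cccc(/[C:3]([CH:1]=[C:2]=O)=[CH:8]/C)c1` is C2-C8, and no bond has to be made between atoms that were not already joined. The starting material is a small ring ketone: the carbons C1, C2, C3 and C8 make up a four-membered ring, with the carbonyl oxygen on C2 and a ring double bond between C1 and C3. C1 carries one hydrogen. C3 carries a phenyl ring, and that phenyl ring has a methoxy group meta to the point of attachment. C8 is the ring's one stereocentre, bonded to C2 and C3 and carrying a methyl group and a hydrogen.

When C2-C8 breaks, the ring opens. C3-C8 rises to a double bond, C1-C3 drops to a single bond, and C2-C1 rises to a double bond. What is new in the product is a ketene end and a new alkene: C2 now has only C1 and its oxygen as neighbours, and C8 has lost its stereocentre and is an alkene carbon. The product is drawn as one geometric form at that new double bond.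

40 reactions that we have computed ourselves make up a card (the numbers of one class's reactions, counted together) of this reaction's class: each is, as drawn, an electrocyclic ring opening of a cyclobutenone to a vinylketene; all of them start from a 4-methylcyclobutenone with a group at position 3; of each the card counts the path that forms the new stereogenic double bond in the (E) form. Measured from the minimum at the reactant end of the path, every barrier here is an electronic energy at ωB97M-V/def2-TZVP//B3LYP-D3(BJ)/def2-SVP in the gas phase. With 31.4 kcal/mol as their median, eight of ten of the card's barriers fall between 28.8 kcal/mol and 32.1 kcal/mol. The card checks itself: one member is left out and estimated by the median of the rest, and so each in turn; the mean miss is 1.0 kcal/mol, and for 78% of the members the estimate comes within two kcal/mol. For this reaction, left out of the count, the card says 31.4 kcal/mol. The calculation on this reaction itself puts the barrier at 31.6 kcal/mol. Held against the range that eight in ten of the card's barriers fill, this barrier lies inside it. At 0.2 kcal/mol too low, the estimate's miss is smaller than the card's mean error of 1.0 kcal/mol. At the saddle point, eight of ten of the card's reactions show C2-C8 at 2.09 Å to 2.14 Å; estimate 2.11 Å, calculation 2.12 Å.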